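`C/[N+:9]([CH2-:2])=[CH:7]/[C:6](C)=O.CN(C)[CH:4]=[CH2:1]`

Notes to self. Two bonds have to be made, C7-C4 and C2-C1, and C4-C1 drops to a single bond, as does C7-N9. Nothing drawn breaks. The whole reaction as drawn: `C/[N+:9]([CH2-:2])=[CH:7]/[C:6](C)=O.CN(C)[CH:4]=[CH2:1]>>CN(C)[C@H:4]1[C@@H:7]([C:6](C)=O)[N:9](C)[CH2:2][CH2:1]1`. As drawn, from left to right, this step is a 1,3-dipolar cycloaddition of an azomethine ylide to an alkene.

Start with the structures. In `[CH2-:2]/[N+:9](C)=[CH:7]\[C:6](C)=O`, N9 carries a methyl group and the formal positive charge, C2 is the methylene end with the formal negative charge, and C7 is the other end, double-bonded to N9, with one hydrogen and the carbonyl group on it. C6 is the carbon of that carbonyl group. In `[CH2:1]=[CH:4]N(C)C`, C4 bears the dimethylamino group and C1 is the bare methylene end. So C2 has to meet C1, and C7 has to meet C4. C2-N9 is drawn single on both sides, and so is C7-C6. The product `C[C:6](=O)[C@@H:7]1[C@H:4](N(C)C)[CH2:1][CH2:2][N:9]1C` holds a five-membered ring with one nitrogen and no formal charges. Going round it: N9, C2, C1, C4, C7, and back to N9. The dimethylamino group stays on C4, the carbonyl group stays on C7, and the methyl group stays on N9. The path followed here is the exo one, with the carbonyl group on C7 s-cis.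

Now the conventions for everything below. The level is B3LYP-D3(BJ)/def2-SVP in the gas phase, the energies are given in electronic energy and a barrier is counted from the complex of the two partners, unless something else is named. Charges are IAO charges and bond orders are Wiberg bond orders in the IAO basis.

Where on the way does the transition state lie? The transition state is reached at 23% of the stretch of the path in which the bonds change. How high does it stand? The climb comes out as a barrier that comes to 6.6 kcal/mol in electronic energy above the complex of the two partners at B3LYP-D3(BJ)/def2-SVP in the gas phase. Beside it stands a barrier that comes to 10.2 kcal/mol in electronic energy above the complex of the two partners at ωB97M-V/def2-TZVP//B3LYP-D3(BJ)/def2-SVP in the gas phase. How far have the bond changes come there? Judged by how far the bond changes have come at the transition state, 25% on average (under 40% early, over 60% late), the transition state is early; the per cent of the stretch says where it lies on the way, which is another measure. Which of C2-C1 and C7-C4 has come further at that point? At the transition state, C7-C4 is less advanced than C2-C1. As for the path as a whole, the path runs in two stages through a single transition state, with no minimum between them.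

Next, look at C2-C1 and C7-C4 again. At 50% of the stretch of the path in which the bonds change, the electronic energy at B3LYP-D3(BJ)/def2-SVP in the gas phase is 1.7 kcal/mol below the complex of the two partners, with C7-C4 at 2.80 Å (bond order 0.21), C2-C1 at 1.60 Å (0.89). Do the two bonds change together or one after the other? Along the path C7-C4 lags behind C2-C1. C2-C1 reaches half of its change at 26% of the stretch of the path in which the bonds change, while C7-C4 reaches half of its change at 78% of that stretch.

The atoms to watch now are C7 and C4, the pair that closes the ring. At 99% of the stretch of the path in which the bonds change, the electronic energy at B3LYP-D3(BJ)/def2-SVP in the gas phase is 16.4 kcal/mol below the complex of the two partners, with C7-C4 at 1.72 Å (bond order 0.82), C2-C1 at 1.54 Å (0.99).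

The point at 99% of that stretch is not the path's end: its energy stands 12.3 kcal/mol above the minimum at the product end of the path. The step has a reaction energy that comes to -28.7 kcal/mol in electronic energy between the minima at the two ends of the path at B3LYP-D3(BJ)/def2-SVP in the gas phase.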